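`C1CO[B:8]([CH:7]2CC2)O1.C1CC1[C:4](=[O:3])[OH:5]`

The ring to look at has six atoms, B8, O3, C4, O5, H5 and C7, and it is the ring of the saddle point in this reaction: `C1CO[B:8]([CH:7]2CC2)O1.C1CC1[C:4](=[O:3])[OH:5]>>C1CO[B:8]([O:3][C:4](C2CC2)=[O:5])O1.C1C[CH2:7]1`. The step drawn here, read from left to right, is a protonolysis of a carbon-boron bond by a carboxylic acid through a six-membered ring.

Start with the left side, the way you would look over two reagents before mixing them. In the first, B8 carries C7 of a cyclopropyl group and two oxygens, and those oxygens tie boron into a five-membered ring through a two-carbon bridge. In the second, C4 holds a cyclopropyl group, the carbonyl oxygen O3 and the hydroxyl oxygen O5, and H5 is bonded to O5.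

Now walk round the ring. B8-C7 breaks and H5-O5 breaks. B8-O3 forms and C7-H5 forms. In the acid part, C4-O3 drops to a single bond and O5-C4 rises to a double bond. The cyclopropyl group that was on boron leaves as cyclopropane, and B8 keeps its five-membered ring and carries O3.

A chemist planning this wants two numbers, and the drawing supplies neither. How high is the barrier? What does the reaction energy come to? And how far do those numbers differ from one level of theory to another?

The saddle point and the minima on both sides were optimised at B3LYP-D3(BJ)/def2-SVP, and every other level below is a single point on those structures. What follows is electronic energy at B3LYP-D3(BJ)/def2-SVP in the gas phase, with each barrier counted from the separated molecules, wherever nothing else is named. The calculation gives the step a barrier of 14.1 kcal/mol above the separated molecules, in electronic energy at B3LYP-D3(BJ)/def2-SVP in the gas phase. The balance of the step is a reaction energy that comes to -16.5 kcal/mol between the separate, relaxed molecules of the two sides, in electronic energy at B3LYP-D3(BJ)/def2-SVP in the gas phase.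

On those same structures, the step comes out with a barrier of 18.9 kcal/mol above the separated molecules, in electronic energy at M06-2X/def2-TZVP//B3LYP-D3(BJ)/def2-SVP in the gas phase. Going from B3LYP-D3(BJ)/def2-SVP to M06-2X/def2-TZVP//B3LYP-D3(BJ)/def2-SVP, in electronic energy in the gas phase, raises the barrier, counted from the separated molecules, by 4.8 kcal/mol. The balance of the step is a reaction energy that comes to -16.1 kcal/mol between the separate, relaxed molecules of the two sides, in electronic energy at M06-2X/def2-TZVP//B3LYP-D3(BJ)/def2-SVP in the gas phase.

Again on those structures, the step carries a barrier of 22.2 kcal/mol above the separated molecules, in electronic energy at ωB97X-D/6-311+G(d,p)//B3LYP-D3(BJ)/def2-SVP in the gas phase. The balance of the step is a reaction energy that comes to -11.7 kcal/mol between the separate, relaxed molecules of the two sides, in electronic energy at ωB97X-D/6-311+G(d,p)//B3LYP-D3(BJ)/def2-SVP in the gas phase. Going from B3LYP-D3(BJ)/def2-SVP to ωB97X-D/6-311+G(d,p)//B3LYP-D3(BJ)/def2-SVP, in electronic energy in the gas phase, raises the barrier, counted from the separated molecules, by 8.1 kcal/mol.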